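`O=C(C(F)(F)F)/[CH:2]=[S+:1]/[O-:8].c1cncc(C[C:9]#[CH:3])c1`

Five atoms form the ring I have to follow: S1, C2, C9, C3 and O8. The reaction as drawn is `O=C(C(F)(F)F)/[CH:2]=[S+:1]/[O-:8].c1cncc(C[C:9]#[CH:3])c1>>O=C(C(F)(F)F)[C@@H:2]1[S:1][O:8][CH:3]=[C:9]1Cc1cccnc1`. As drawn, from left to right, this step is a 1,3-dipolar cycloaddition of a sulfine (a thiocarbonyl oxide) to an alkyne. This sulfine has two forms, and this step starts from the one with the larger group on carbon across from the oxygen; its barrier and reaction energy count from that form alone.

I take the sulfine `O=C(C(F)(F)F)/[CH:2]=[S+:1]/[O-:8]` now. C2 carries one hydrogen and a carbonyl group, and that carbonyl carbon carries the trifluoromethyl group. C2 is double-bonded to S1. S1 bears the formal plus charge and O8 bears the formal minus charge. So the two ends of this chain are C2 and O8, with S1 in the middle.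

Now the alkyne `c1cncc(C[C:9]#[CH:3])c1`. C3 is the terminal carbon and carries a hydrogen. C9 is the inner carbon. It is joined to a methylene group, and that methylene group carries a pyridine ring.

Two bonds form: C2-C9 and O8-C3. The product `O=C(C(F)(F)F)[C@@H:2]1[S:1][O:8][CH:3]=[C:9]1Cc1cccnc1` holds a new ring of five members. C2-S1 drops to a single bond. C9-C3 is triple on the left and double on the right. C3 carries O8 on the right, and C9 carries the methylene group. Those are the structures. I am done with them and turn to the path.

The level is B3LYP-D3(BJ)/def2-SVP in the gas phase, the energies are given in electronic energy and a barrier is counted from the complex of the two partners, unless something else is named. By bond order is meant the Wiberg bond order in the IAO basis.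

I watch two pairs of atoms: C2 with C9, and O8 with C3. 1% of the way along the stretch of the path in which the bonds change, the electronic energy at B3LYP-D3(BJ)/def2-SVP in the gas phase lies 8.9 kcal/mol above the complex of the two partners; C2-C9 measures 2.69 Å (bond order 0.05), O8-C3 measures 2.45 Å (0.07).

Where does the transition state lie? The transition state comes at 38% of the stretch of the path in which the bonds change.

How high does it stand? The climb comes out as a barrier of 19.3 kcal/mol above the complex of the two partners, in electronic energy at B3LYP-D3(BJ)/def2-SVP in the gas phase. Beside it I place a barrier of 28.2 kcal/mol above the complex of the two partners, in electronic energy at ωB97M-V/def2-TZVP//B3LYP-D3(BJ)/def2-SVP in the gas phase.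

How far have the two forming bonds come at that point? At the transition state the two forming bonds stand, on average, at 32% of their change in bond order; under 40% counts as early and over 60% as late, so it is early; the per cent of the stretch measures something else, the place on the way.

The path has a single stage. The shape at the transition state is s-trans: the oxygen of the carbonyl group on C2 stands on the side of its bond to C2 away from the double bond C2-S1.

I return to C2-C9 and O8-C3 once more. 76% of the way along the stretch of the path in which the bonds change, the electronic energy at B3LYP-D3(BJ)/def2-SVP in the gas phase lies 12.3 kcal/mol below the complex of the two partners; C2-C9 measures 1.90 Å (bond order 0.78), O8-C3 measures 1.59 Å (0.90). From the point at 76% of that stretch the energy has 41.8 kcal/mol yet to fall to the minimum at the product end of the path. The step as a whole has a reaction energy that comes to -54.1 kcal/mol between the minima at the two ends of the path, in electronic energy at B3LYP-D3(BJ)/def2-SVP in the gas phase. A basis as small as def2-SVP describes oxidised sulfur poorly. This step's reaction energy is better taken from ωB97M-V/def2-TZVP, which on the same geometries gives -45.8 kcal/mol.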